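`Cn1cc[n:2]c1.C1CC[CH:6]([Br:1])C1`

I start with what is drawn. The first partner is a five-membered ring with two nitrogens and a methyl group on one of them. The second partner is a five-membered carbon ring with one bromine on it. N2 is the ring nitrogen that bears no methyl group. Its two neighbours are ring carbons. C6 bears Br1 and one hydrogen, and two ring carbons stand beside it. Here is the step as drawn: `Cn1cc[n:2]c1.C1CC[CH:6]([Br:1])C1>>Cn1cc[n+:2]([CH:6]2CCCC2)c1.[Br-:1]`. I read two bond changes off it. N2-C6 forms. C6-Br1 breaks. The left side is neutral. The right side has a positive charge on N2 and a negative charge on Br1. I commit to that reading.

The step drawn here, read from left to right, is a Menshutkin-type alkylation of an azine or azole at nitrogen by an alkyl halide.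

Next I set down what a forecaster made of these structures. The forecaster reasoned that N2 should be a good nucleophile. It reasoned that the secondary carbon C6 would resist the attack. The forecaster argued that two neutral partners would have to build charge from nothing. It concluded that the barrier would come from balancing these three things. The forecaster expected no intermediate, so the path should run in one stage. The forecaster thought charge separation would be costly, so the transition state should lie late. It reasoned that the carbon-bromine bond would change earlier than the new nitrogen-carbon bond.

Now I go to the calculation, and I fix my terms. Unless something else is named, barriers are counted from the complex of the two partners and given in electronic energy, in a conductor-like polarizable continuum model of acetonitrile, at B3LYP-D3(BJ)/ma-def2-SVP (with p functions on hydrogen); the geometries were optimised in that medium too. Also, by bond order is meant the Wiberg bond order in the IAO basis.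

I watch N2-C6 and C6-Br1 from the reactant end: at 2% of the stretch of the path in which the bonds change, the electronic energy at B3LYP-D3(BJ)/ma-def2-SVP (with p functions on hydrogen) in a conductor-like polarizable continuum model of acetonitrile is 8.4 kcal/mol above the complex of the two partners, with N2-C6 at 2.86 Å (bond order 0.02), C6-Br1 at 2.20 Å (0.81).

Where does the transition state lie? The transition state is reached at 40% of the stretch of the path in which the bonds change. As to its position, the blind forecast that the transition state would be late does not hold: at the transition state the two forming and breaking bonds stand, on average, at 39% of their change in bond order; under 40% counts as early and over 60% as late, so it is early; the per cent of the stretch measures something else, the place on the way.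

How high is that point? The calculation gives a 20.5 kcal/mol barrier at ωB97M-V/def2-TZVP//B3LYP-D3(BJ)/ma-def2-SVP (with p functions on hydrogen) in a conductor-like polarizable continuum model of acetonitrile, in electronic energy, above the complex of the two partners. Beside it stands a 16.3 kcal/mol barrier at B3LYP-D3(BJ)/ma-def2-SVP (with p functions on hydrogen) in a conductor-like polarizable continuum model of acetonitrile, in electronic energy, above the complex of the two partners. The blind forecast of 24.0 kcal/mol for the barrier in electronic energy above the complex of the two partners at B3LYP-D3(BJ)/ma-def2-SVP (with p functions on hydrogen) in a conductor-like polarizable continuum model of acetonitrile lies 7.7 kcal/mol over the calculated value.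

Do the two bonds change together or one after the other? The blind forecast that C6-Br1 would change before N2-C6 along the path holds: along the path C6-Br1 changes before N2-C6. I check each bond on its own: C6-Br1 is half changed at 35% of the stretch of the path in which the bonds change, and N2-C6 is half changed at 64% of that stretch.

On the shape of the path, the blind forecast that the path would run in one stage holds: the path has a single stage.

Back to N2-C6 and C6-Br1 once more: at 76% of the stretch of the path in which the bonds change, the electronic energy at B3LYP-D3(BJ)/ma-def2-SVP (with p functions on hydrogen) in a conductor-like polarizable continuum model of acetonitrile is 4.4 kcal/mol above the complex of the two partners, with N2-C6 at 1.96 Å (bond order 0.62), C6-Br1 at 3.09 Å (0.05).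

The path goes on beyond the point at 76% of that stretch: the energy there is still 30.4 kcal/mol above the minimum at the product end of the path. The whole step has a -26.0 kcal/mol reaction energy at B3LYP-D3(BJ)/ma-def2-SVP (with p functions on hydrogen) in a conductor-like polarizable continuum model of acetonitrile, in electronic energy, between the minima at the two ends of the path.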